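The trifluoroacetyl member: `O=C(C(F)(F)F)[C@:7]1(C(F)(F)F)[CH2:2][C:8](=O)[O:4]1>>O=[C:8]=[CH2:2].O=C(C(F)(F)F)[C:7](C(F)(F)F)=[O:4]`. The 3-pyridyl member: `O=[C:8]1[CH2:2][C@@:7](c2cccnc2)(C(F)(F)F)[O:4]1>>O=[C:8]=[CH2:2].FC(F)(F)[C:7](c1cccnc1)=[O:4]`.

Taken from left to right as drawn, the one reaction is a [2+2] cycloreversion of a beta-lactone to a ketene and a carbonyl compound and so is the other.

Both the trifluoroacetyl member and the 3-pyridyl member have on the left-hand side a four-membered ring of the atoms C7, C2, C8 and O4, with C2 as a methylene group, a carbonyl oxygen outside the ring on C8, and a trifluoromethyl group on C7. This single molecule is the whole left-hand side. Each right-hand side holds two molecules. One is ketene in both members, with C8 as its carbonyl carbon and C2 as its methylene end. The other is a ketone with C7 as its carbonyl carbon and O4 as its carbonyl oxygen. C2-C7 breaks and O4-C8 breaks, and the four-membered ring is gone on the right-hand side. C2-C8 rises to a double bond, and C7-O4 rises to a double bond. The one group changed between the two members stands on C7: a trifluoroacetyl group in the trifluoroacetyl member and a 3-pyridyl group in the 3-pyridyl member. On each side of each reaction this group sits directly on C7, an atom whose bonds change. It is attached through its carbonyl carbon in the trifluoroacetyl member and through a ring carbon in the 3-pyridyl member.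

Only the kind of energy changes; level and medium stay B3LYP-D3(BJ)/def2-SVP and the gas phase; which member has the lower, that is the more negative, reaction energy is said only for differences above 1.0 kcal/mol; for both members the reaction energy is taken between the separate, relaxed molecules of the two sides, right-hand side less left-hand side; reactants and products keep the structures optimised at B3LYP-D3(BJ)/def2-SVP, where their harmonic frequencies are computed as well; in the free energies the temperature is 298.15 K and each molecule is an ideal gas at 1 atm; both reactions split one molecule into two; the entropy gained with the new free motion enters only the free energy, with a minus sign. In electronic energy the reaction energy of the trifluoroacetyl member is 37.5 kcal/mol and that of the 3-pyridyl member 31.2 kcal/mol: the 3-pyridyl member is lower in reaction energy by 6.3 kcal/mol. For the reaction energy in free energy the calculation returns 19.8 kcal/mol for the trifluoroacetyl member and 14.0 kcal/mol for the 3-pyridyl member; the difference comes to 5.8 kcal/mol, and the lower value belongs to the 3-pyridyl member. Subtracting the trifluoroacetyl member's reaction energy from the 3-pyridyl member's gives the energy of a formal exchange: the 3-pyridyl member's reaction forwards, the trifluoroacetyl member's backwards. The shifts from electronic energy to free energy are -17.7 kcal/mol (the trifluoroacetyl member) and -17.2 kcal/mol (the 3-pyridyl member); the difference between the two changes by 0.5 kcal/mol, from -6.3 kcal/mol to -5.8 kcal/mol. For 170 pairs from 138 reactions of the class, a pair's difference changes by a median of 0.6 kcal/mol, against 17.6 kcal/mol for a reaction energy alone, both as sizes; in eight pairs out of ten the change is 1.1 kcal/mol or less; a lower member can be named in electronic energy in 136 pairs: in free energy the same member is lower in 124, the other in none, and the call is too close in 12; that count includes this pair. For a pair of the class that was not counted, take the difference in free energy to be its value in electronic energy: within 1.1 kcal/mol of that value eight times out of ten; the lower member stays the lower in 124 of 136 pairs that can be ranked; one reaction energy alone shifts by 17.6 kcal/mol in the median, at least double the 0.6 kcal/mol of a difference; agreement between the two settings is counted; the accuracy of the harmonic treatment is a separate matter. This pair: a change of 0.5 kcal/mol in the difference, within the 1.1 kcal/mol that covers eight pairs in ten; in electronic energy as in free energy, the lower reaction energy belongs to the 3-pyridyl member.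

How often such an estimate holds was counted on some computed cases of the class; for further cases it may hold less often.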